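Faced with `C/[CH:2]=[CH:4]\[CH:3]=[CH2:1].Fc1cccc([CH:5]=[O:6])c1>>C[C@@H:2]1[CH:4]=[CH:3][CH2:1][O:6][C@H:5]1c1cccc(F)c1`, the forecaster thought that a ring would close in one pass. As drawn, from left to right, this step is a hetero-Diels-Alder reaction of a diene with a heterodienophile. Partner A is `[CH2:1]=[CH:3]/[CH:4]=[CH:2]\C`, which bears C1, C2, C3 and C4, and partner B is `[O:6]=[CH:5]c1cccc(F)c1`, which bears C5 and O6.

We stand at the board and read the drawing with care. C2 bears the methyl group and C5 bears the fluorinated aryl ring. C2-C5 and C1-O6 form, C4-C3 rises to a double bond, and C2-C4, C3-C1 and C5-O6 drop to single bonds. The new ring of the product holds six atoms, with O6 as its one heteroatom.

Now we walk through the forecaster's reasoning. The forecaster reasoned that the carbonyl carbon would be the more electrophilic end of the aldehyde and would bond to the diene first. C2-C5 should then be partly formed at the transition state, with C1-O6 much longer and the oxygen lagging. The methyl group on C2 should hinder the approach at the very carbon that must bond first. It should also make the diene pay for its arrangement. The forecaster argued that no catalyst would be present to help a plain aldehyde. The forecaster concluded that the barrier would be demanding. The forecaster judged that the transition state would be central, since the energy released by bond formation would balance the cost of the methyl group.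

So we clear a corner of the board and bring in the calculation. We fix our convention here: what follows is electronic energy at ωB97M-V/def2-TZVP on geometries from B3LYP-D3(BJ)/def2-SVP in the gas phase, with each barrier counted from the separated molecules, wherever nothing else is named. We begin with the two ends of the path, which stand apart by a -24.8 kcal/mol reaction energy between the separate, relaxed molecules of the two sides, in electronic energy at ωB97M-V/def2-TZVP//B3LYP-D3(BJ)/def2-SVP in the gas phase.

Next we ask what the climb is made of, and we look at the cost of reshaping each molecule. The 34.6 kcal/mol of electronic energy to distort partner A, the 13.4 kcal/mol of electronic energy to distort partner B and the electronic interaction energy of -23.8 kcal/mol between them add up to the barrier of 24.2 kcal/mol in electronic energy above the separated molecules at B3LYP-D3(BJ)/def2-SVP in the gas phase. Comparing the two partners, the electronic distortion energy of partner A at B3LYP-D3(BJ)/def2-SVP in the gas phase, 34.6 kcal/mol, is larger than that of partner B, 13.4 kcal/mol. The climb that concerns us comes out as a barrier of 29.0 kcal/mol above the separated molecules, in electronic energy at ωB97M-V/def2-TZVP//B3LYP-D3(BJ)/def2-SVP in the gas phase. The blind forecast of 31.0 kcal/mol for the barrier in electronic energy above the separated molecules at ωB97M-V/def2-TZVP//B3LYP-D3(BJ)/def2-SVP in the gas phase proved 2.0 kcal/mol too high, which counts as a hit.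

Let us draw the saddle point itself, one forming bond at a time. The optimised structure has C2-C5 at 2.09 Å at the transition state. The forecast of 2.05 Å for C2-C5 proved 0.04 Å too short, which counts as a hit. On the oxygen side we write down C1-O6 at 1.95 Å. The forecast of 2.35 Å for C1-O6 proved 0.40 Å too long.

How far have the bonds come by this point? We need one more convention on the board: charges are IAO charges and bond orders are Wiberg bond orders in the IAO basis, at B3LYP-D3(BJ)/def2-SVP. We read C2-C5 with a bond order of 0.45 at the transition state and C1-O6 with a bond order of 0.43. Within the old diene chain we have C4-C3 with a bond order of 1.48, C2-C4 with a bond order of 1.34 and C3-C1 with a bond order of 1.40, and the carbonyl stands at C5-O6 with a bond order of 1.38.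

Charge moves between the molecules as well: partner A has given up 0.22 e of charge at the transition state, and partner B has taken up 0.22 e of charge at the transition state. We can watch this on a single atom, the methylene end of partner A, with -0.29 e on C1 at the reactant end of the path against -0.12 e on C1 at the transition state.

What remains is the overall look of the path and of its summit. Along the path the bonds change in one stage. Along the path C2-C5 and C1-O6 change together. C2-C5 stands at 45% of its change in bond order at the transition state, and C1-O6 stands at 44% of its change in bond order. At the transition state, C2-C5 and C1-O6 are about equally far along. The two forming bonds have made 45% of their change in bond order on average at the transition state. The blind forecast that the transition state would be central holds: this is a central transition state.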